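`C[S:7]Cc1ccc(Cl)cc1.[CH3:8][Br:4]`

Notes on one barrier, and on how many numbers can go by that name.

S7 is a sulfide sulfur with two carbon groups on it: a methyl group and a benzyl group whose ring has a chlorine para to the methylene. In the other molecule, C8 is a methyl carbon carrying Br4. The step as drawn: `C[S:7]Cc1ccc(Cl)cc1.[CH3:8][Br:4]>>C[S@+:7](Cc1ccc(Cl)cc1)[CH3:8].[Br-:4]`. S7-C8 forms and C8-Br4 breaks. The left side is two neutral molecules; the right side has a positive sulfur and a bromide anion.

The step drawn here, read from left to right, is a bimolecular alkylation of a sulfide by an alkyl halide to a sulfonium salt.

What would one expect from the structures alone? Sulfur with two alkyl groups should be a moderately good nucleophile. A soft sulfur should suit a methyl electrophile. Bromide should be a good leaving group. The forecaster argued that the chlorine would pull a little electron density from sulfur through the methylene spacer. That should raise the barrier slightly. The forecaster reasoned that ions made from neutral partners would need the surrounding medium to make the charge separation tolerable. The forecaster reasoned that stabilisation of the ions would roughly offset the cost of making them. It expected a slightly downhill step, with the chlorine making it less so.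

Now the height of the saddle point. Barriers are counted from the separated molecules; unless something else is named they are given in electronic energy, in a conductor-like polarizable continuum model of acetonitrile, at ωB97M-V/def2-TZVP//B3LYP-D3(BJ)/ma-def2-SVP (with p functions on hydrogen); the geometries were optimised in that medium too. The calculation gives a 16.5 kcal/mol barrier in electronic energy above the separated molecules at ωB97M-V/def2-TZVP//B3LYP-D3(BJ)/ma-def2-SVP (with p functions on hydrogen) in a conductor-like polarizable continuum model of acetonitrile. The blind forecast of 23.0 kcal/mol for the barrier in electronic energy above the separated molecules at ωB97M-V/def2-TZVP//B3LYP-D3(BJ)/ma-def2-SVP (with p functions on hydrogen) in a conductor-like polarizable continuum model of acetonitrile came out 6.5 kcal/mol too high.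

Separated molecules are one zero. The two partners also form a complex at the reactant end of the path, and that minimum is a starting point of its own. Counted from there, the same saddle point carries a 20.5 kcal/mol barrier in electronic energy above the complex of the two partners at ωB97M-V/def2-TZVP//B3LYP-D3(BJ)/ma-def2-SVP (with p functions on hydrogen) in a conductor-like polarizable continuum model of acetonitrile. The two zeros can also be set side by side at the level of the geometries. Counted from the complex of the two partners the barrier in electronic energy at B3LYP-D3(BJ)/ma-def2-SVP (with p functions on hydrogen) in a conductor-like polarizable continuum model of acetonitrile is 5.0 kcal/mol higher than counted from the separated molecules. One caution: in a basis of this size each partner borrows the other's basis functions once the two are close, which lowers the complex and the transition state by a few kcal/mol against the separated molecules (basis-set superposition).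

Next comes the level of theory, with the structures held fixed. Set side by side in the calculation, on the geometries optimised at B3LYP-D3(BJ)/ma-def2-SVP (with p functions on hydrogen), the saddle point's and those of the minima on both sides, the barrier in electronic energy above the separated molecules in a conductor-like polarizable continuum model of acetonitrile comes to 10.0 kcal/mol at B3LYP-D3(BJ)/ma-def2-SVP (with p functions on hydrogen), 16.1 kcal/mol at M06-2X/def2-TZVP, 12.8 kcal/mol at PBE0-D3(BJ)/def2-TZVP and 16.5 kcal/mol at ωB97M-V/def2-TZVP.

That leaves where the step leads. The two sides have a reaction energy in electronic energy between the separate, relaxed molecules of the two sides at ωB97M-V/def2-TZVP//B3LYP-D3(BJ)/ma-def2-SVP (with p functions on hydrogen) in a conductor-like polarizable continuum model of acetonitrile that comes to -7.5 kcal/mol. The blind forecast of -4.0 kcal/mol for the reaction energy in electronic energy between the separate, relaxed molecules of the two sides at ωB97M-V/def2-TZVP//B3LYP-D3(BJ)/ma-def2-SVP (with p functions on hydrogen) in a conductor-like polarizable continuum model of acetonitrile came out 3.5 kcal/mol too high. The path has a reaction energy in electronic energy between the minima at the two ends of the path at ωB97M-V/def2-TZVP//B3LYP-D3(BJ)/ma-def2-SVP (with p functions on hydrogen) in a conductor-like polarizable continuum model of acetonitrile that comes to -9.9 kcal/mol. The path also shows a reaction energy in electronic energy between the minima at the two ends of the path at B3LYP-D3(BJ)/ma-def2-SVP (with p functions on hydrogen) in a conductor-like polarizable continuum model of acetonitrile that comes to -9.1 kcal/mol.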